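`O=[C:7]([N:3]=[N+:1]=[N-:9])[C:5]1(C2CCC2)CC1>>[N:9]#[N:1].O=[C:7]=[N:3][C:5]1(C2CCC2)CC1`

`COC[C:5]1([C:7](=O)[N:3]=[N+:1]=[N-:9])CC1>>COC[C:5]1([N:3]=[C:7]=O)CC1.[N:1]#[N:9]`

As drawn, from left to right, either reaction is a Curtius rearrangement.

The same reacting core stands in the cyclobutyl member and the methoxymethyl member: an acyl azide whose carbonyl carbon C7 is bonded to C5, a carbon of a cyclopropane ring. C7 also carries the carbonyl oxygen and N3, the azide nitrogen bonded to the central nitrogen N1, and N1 is bonded to the terminal nitrogen N9. As drawn, the azide unit has a formal positive charge on N1 and a formal negative charge on N9. In both reactions C5-N3 forms, while C5-C7 and N3-N1 break. C7-N3 rises to a double bond, and N1-N9 becomes the triple bond of dinitrogen. The one group that differs stands on C5 itself, the atom that gains the bond to N3 and loses the bond to C7. The cyclobutyl member carries there a cyclobutyl group, a saturated ring of four carbons attached through one of them. The methoxymethyl member carries there a methoxymethyl group, attached through its methylene carbon, which bears the methoxy oxygen. Each reaction gives dinitrogen and an isocyanate, whose nitrogen N3 stands on the intact cyclopropane ring.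

No structure is optimised anew for either level: the geometries are those of B3LYP-D3(BJ)/def2-SVP; the two barriers have the same kind of zero: the reactant at its lowest located minimum; all barriers here are electronic energies in the gas phase; at 1.0 kcal/mol or less a gap counts as too close to call. At B3LYP-D3(BJ)/def2-SVP the calculation gives 39.1 kcal/mol for the cyclobutyl member and 41.2 kcal/mol for the methoxymethyl member: the cyclobutyl member has the lower barrier, by 2.1 kcal/mol. At ωB97M-V/def2-TZVP one finds a barrier of 31.1 kcal/mol for the cyclobutyl member and of 32.3 kcal/mol for the methoxymethyl member, a gap of 1.2 kcal/mol with the cyclobutyl member as the lower. The change from B3LYP-D3(BJ)/def2-SVP to ωB97M-V/def2-TZVP moves the cyclobutyl member's barrier by -8.0 kcal/mol and the methoxymethyl member's by -8.9 kcal/mol; with its sign, as the methoxymethyl member's barrier less the cyclobutyl member's, the gap reads +2.1 kcal/mol and then +1.2 kcal/mol: a move of 0.9 kcal/mol. Over 238 counted pairs, made of 183 reactions of this class, by size, the median move is 8.3 kcal/mol for a barrier and 0.2 kcal/mol for a gap, and eight gaps of ten move by 0.9 kcal/mol or less; of the 100 pairs with a called gap at B3LYP-D3(BJ)/def2-SVP the order is the same at ωB97M-V/def2-TZVP for 73, the other way round for none and too close to call for 27; the class's count takes in this pair too. Should a further pair of this class come up, take the gap at B3LYP-D3(BJ)/def2-SVP as the estimate of the gap at ωB97M-V/def2-TZVP, usually to within 0.9 kcal/mol; against a gap's 0.2 kcal/mol, a barrier's own median move is 8.3 kcal/mol: twice as much or more; these numbers are on the change of level alone, not on how true either level is. Worked on this pair: a move of 0.9 kcal/mol, within the allowance of 0.9 kcal/mol; the order of the two holds, with the cyclobutyl member the lower at B3LYP-D3(BJ)/def2-SVP as at ωB97M-V/def2-TZVP.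

How often such an estimate holds was counted on some computed cases of the class; for further cases it may hold less often.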